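In `C[SiH:2](C)[CH2:1]/[CH:7]=[CH:4]/c1ccc(Cl)cc1>>C[SiH:2](C)[C@@H:4](c1ccc(Cl)cc1)[CH:7]=[CH2:1]`, Si2-C4 forms and Si2-C1 breaks. As drawn, from left to right, this step is a 1,3-silyl shift of an allylsilane.

The reactant is a silane whose silicon, Si2, carries two methyl groups, one hydrogen and the methylene carbon C1. C1 is bonded to the alkene carbon C7, and C7 is joined by a double bond to C4, which bears one hydrogen and a phenyl ring with a chlorine para to the point of attachment. The double bond is drawn trans: C1 and the aryl ring stand on opposite sides of it. The reactant has no stereocentre. The three carbons C1, C7 and C4 form the chain along which the silyl group passes from one end to the other; the middle carbon, C7, is bonded to silicon in neither structure. Two further bonds change in the same step. C1-C7, a single bond in the reactant, rises to a double bond, and C7-C4 drops to a single bond. Si2 keeps its two methyl groups and its hydrogen, C7 keeps its hydrogen, and the aryl ring and its chlorine stay as they are. In the product, C1 is the methylene end of a terminal vinyl group, and C4 bears silicon, the aryl ring, one hydrogen and C7. These are four different groups, and C4 is drawn as a stereocentre of one defined configuration.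

Geometries from B3LYP-D3(BJ)/def2-SVP; on them electronic energies in the gas phase, barriers from the reactant at its lowest located minimum. The barrier of this step: 46.2 kcal/mol at M06-2X/def2-TZVP; 47.8 kcal/mol at ωB97M-V/def2-TZVP; the move, +1.6 kcal/mol. In its class, 34 steps computed alike, the same change comes to +1.5 kcal/mol in the median and to between +1.1 kcal/mol and +1.9 kcal/mol in eight of ten: this step lies inside that span. The barrier at M06-2X/def2-TZVP with the class's median added came within 0.4 kcal/mol of the barrier at ωB97M-V/def2-TZVP in eight of ten or more of these steps: allow for as much on a next step of the class. Tried on this step: 47.7 kcal/mol expected, 47.8 kcal/mol found at ωB97M-V/def2-TZVP: off by 0.1 kcal/mol, inside the allowance.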